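Here is the step as drawn: `n1c(n2n[c:7](sc2n1)[CH:2]=[CH2:1])CCC(=O)c1[nH]c2c(n1)cccc2.F[C:5](F)F>>C(=O)(CCc1n2c(s[c:7](n2)[CH:2][CH2:1][C:5](F)(F)F)nn1)c1nc2ccccc2[nH]1`.

The forecaster judged the trifluoromethyl radical to be strongly electrophilic because its three fluorine atoms make its singly occupied orbital low in energy. In the drawing the new bond C1-C5 forms at the methylene end of the vinyl group on C7, and C1-C2 becomes single. C7 belongs to a five-membered ring that holds a sulfur atom. As drawn, the step is an attack of a carbon radical at the unsubstituted end of a vinyl arene.

The forecaster reasoned that giving up only an alkene pi bond for a strong carbon-carbon bond should be very exothermic. The forecaster inferred that the transition state should be early, with the alkene hardly distorted and the forming bond long. The forecaster reasoned that the unpaired electron should land on C2, where the fused ring could delocalise it through C7. The forecaster thought the fused ring should withdraw electrons and so give slightly less polar help than a richer alkene would. The forecaster argued that conjugation should stabilise the developing radical, and that the large polarisable substrate should allow good charge-transfer interaction with the radical. The forecaster concluded that these effects should roughly cancel, and that the barrier should be close to that of a simple conjugated alkene. The forecaster assumed that the weak attraction between the partners would have to be given up, and that this should add a little to the barrier. The forecaster expected C1-C5 at such an early transition state to stand well beyond its final length.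

Barriers start from the partners' complex, in gas-phase electronic energy. A neural network potential named OrbMol v2 produced both energies and geometries.

The calculation puts this step at a 3.0 kcal/mol barrier. The blind guess of 3.0 kcal/mol for the barrier was right to the printed digit. For the step as a whole, the computed energies show a reaction energy that comes to -44.0 kcal/mol between the path's two minima. The barrier is counted from a single conformer and arrangement of the partners, and a lower one is not ruled out.

Now the bonds around the vinyl group. The reactant has C1-C2 of length 1.33 Å at the path's start and a C2-C7 distance of 1.47 Å in the path's first minimum. The optimised product structure has a C1-C2 separation of 1.49 Å at the product end, a C2-C7 distance of 1.39 Å at the end of the path and a C1-C5 distance of 1.51 Å in the path's last minimum. The transition state has a C1-C2 distance of 1.34 Å in the transition state and a C2-C7 distance of 1.46 Å in the transition state, along with C1-C5 at 2.53 Å at the transition state. The forecast of 2.40 Å for C1-C5 ended up 0.13 Å too short. The potential was fitted to ωB97M-V with def2-TZVPD.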